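`C[C@@:2]1([CH:5]=O)[CH:6]=[CH:8][CH:7]=[C:3]1C1CC1`

C2 is a saturated ring carbon that carries a methyl group and a formyl group, whose carbon is C5. Next to it stands C3, which carries a cyclopropyl group and is joined to C7 by a double bond. The other double bond of the ring lies between C6 and C8. As drawn, the step is `C[C@@:2]1([CH:5]=O)[CH:6]=[CH:8][CH:7]=[C:3]1C1CC1>>C[C:2]1=[CH:6][CH:8]=[CH:7][C@:3]1(C1CC1)[CH:5]=O`.

What has to change? C5-C3 forms and C5-C2 breaks. C2-C6 rises to a double bond, C7-C8 rises to a double bond, C3-C7 drops to a single bond and C8-C6 drops to a single bond. As drawn, from left to right, this step is a [1,5]-sigmatropic shift of an acyl group around a cyclopentadiene ring.

What would one expect from the structures alone? One would expect no intermediate. The forecaster pictured C5 bridging C2 and C3 at once, so it expected a path with a single stage. The forecaster reasoned that the carbonyl group could accept electron density from the ring in that bridged arrangement. It judged that an acyl group should therefore migrate with ease, and it guessed its barrier from that ease. The forecaster argued that conjugation with the diene should be worth a little more for the cyclopropyl group than for the methyl group. It expected a step close to thermoneutral or mildly uphill, and it concluded that the transition state should lie central. The forecaster concluded that C5-C2 and C5-C3 would change together.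

Now the path itself, from the reactant end. Unless something else is named, an energy here is an electronic energy at B3LYP-D3(BJ)/def2-SVP in the gas phase, and a barrier is counted from the minimum at the reactant end of the path. Bond orders are Wiberg bond orders in the IAO basis. The atoms to watch are C5, C2 and C3. At 26% of the stretch of the path in which the bonds change the electronic energy at B3LYP-D3(BJ)/def2-SVP in the gas phase is 7.2 kcal/mol above the minimum at the reactant end of the path, with C5-C3 at 2.11 Å (bond order 0.15), C5-C2 at 1.63 Å (0.79).

Where does the transition state lie? The transition state lies at 49% of the stretch of the path in which the bonds change. The blind forecast that the transition state would be central holds: the two forming and breaking bonds have made 50% of their change in bond order at the transition state, on average: by that measure (under 40% early, over 60% late) it is central; where it lies on the way, in per cent of the stretch, is another measure.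

How high is the transition state? The calculation reaches a barrier of 14.9 kcal/mol in electronic energy above the minimum at the reactant end of the path at ωB97M-V/def2-TZVP//B3LYP-D3(BJ)/def2-SVP in the gas phase. Beside it stands the path's own figure, a barrier of 14.1 kcal/mol in electronic energy above the minimum at the reactant end of the path at B3LYP-D3(BJ)/def2-SVP in the gas phase. The blind forecast of 20.0 kcal/mol for the barrier in electronic energy above the minimum at the reactant end of the path at B3LYP-D3(BJ)/def2-SVP in the gas phase was 5.9 kcal/mol too high.

Do C5-C2 and C5-C3 change together or one after the other? The blind forecast that the two bonds would change together along the path is left without a verdict here.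

How many stages does the path have? The forecast that the path would run in one stage holds: the path has a single stage.

Beyond the transition state, the bonds to read remain C5-C3 and C5-C2. At 75% of the stretch of the path in which the bonds change the electronic energy at B3LYP-D3(BJ)/def2-SVP in the gas phase is 6.9 kcal/mol above the minimum at the reactant end of the path, with C5-C3 at 1.62 Å (bond order 0.80), C5-C2 at 2.14 Å (0.14).

The point at 75% of that stretch is not the path's end: its energy stands 5.8 kcal/mol above the minimum at the product end of the path. The step has a reaction energy in electronic energy between the minima at the two ends of the path at B3LYP-D3(BJ)/def2-SVP in the gas phase that comes to 1.1 kcal/mol.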